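Start with what you can read off the drawing, the groups on and next to the reacting atoms: `C[CH2:6][O:3]/[C:4](N)=[N:9]/N>>C[CH2:6][N:9](N)[C:4](N)=[O:3]`. A class here gathers steps in which the same bonds change; in this step a carbon-nitrogen bond forms, a carbon-oxygen bond breaks, a carbon-oxygen single bond becomes a double bond and a carbon-nitrogen double bond becomes a single bond; its fellow members are steps that start from one molecule, from two public data sets, recomputed here. In the steps of one class the same bonds change and the same ones share an atom; the members have at most 9 non-hydrogen atoms.

Now look with me at the reactant, `C[CH2:6][O:3]/[C:4](N)=[N:9]/N`. What do you see? An open chain, with no ring anywhere in it. The ethyl group is joined through its methylene carbon, C6, to O3, and C6 carries a methyl group and two hydrogens. O3 links that ethyl group to C4. What else sits on C4? An amino group, and a double bond to N9. And what does N9 carry? A further amino group, joined by a nitrogen-nitrogen single bond.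

Which bonds change, then? Follow the labels: C6-N9 forms, C6-O3 breaks, C4-O3 rises to a double bond and C4-N9 drops to a single bond. At the saddle point C6, O3, C4 and N9 form a ring of four atoms. What do you have in the product, `C[CH2:6][N:9](N)[C:4](N)=[O:3]`? A urea: O3 is now its carbonyl oxygen on C4, and N9 now bears the ethyl group through C6, beside its amino group.

The geometries come from B3LYP-D3(BJ)/def2-SVP; the barriers, electronic energies in the gas phase, count from the minimum at the reactant end of the path. This step's barrier reads 48.8 kcal/mol at B3LYP-D3(BJ)/def2-SVP and 53.3 kcal/mol at ωB97M-V/def2-TZVP, a move by +4.5 kcal/mol. Of its class 50 steps are computed alike: for them that move has a median of +1.5 kcal/mol, and eight of ten lie between +0.1 kcal/mol and +4.7 kcal/mol: this step lies inside that span. Here the allowance outweighs the class's median move, +1.5 kcal/mol; for a next step of this class computed alike, add the class's median to its barrier at B3LYP-D3(BJ)/def2-SVP and allow 3.2 kcal/mol either way for the barrier at ωB97M-V/def2-TZVP: of the steps counted, eight of ten or more bear that out. This step itself: 48.8 kcal/mol at B3LYP-D3(BJ)/def2-SVP against 53.3 kcal/mol at ωB97M-V/def2-TZVP, 4.5 kcal/mol apart; with the median added 50.3 kcal/mol, 3.0 kcal/mol apart: within the allowance. This step is one of the 50 steps counted.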